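Start with me at the reactant end of the path, before any bond has started to change, and keep your eye on the named atoms of the whole reaction: `C[S@@:7](=[O:4])[CH2:2][CH2:6]C(=O)C(F)(F)F>>C[S:7][OH:4].O=C(C(F)(F)F)[CH:6]=[CH2:2]`. On the left you have one molecule, `C[S@@:7](=[O:4])[CH2:2][CH2:6]C(=O)C(F)(F)F`. Read along its chain. S7 is the sulfur, and it carries a methyl group, the oxygen O4 through a double bond, and the methylene carbon C2. C2 is joined to C6, and C6 holds the hydrogen H6 and the carbonyl group that bears a trifluoromethyl group. On the right you have two molecules. In `C[S:7][OH:4]` the methyl group stays on S7, S7 is joined to O4 by a single bond, and O4 carries the former H6. In `[CH2:2]=[CH:6]C(=O)C(F)(F)F` the carbonyl group with its trifluoromethyl group stays on C6, and C6 and C2 are joined by a double bond.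

Now compare the two sides bond by bond. H6-C6 breaks. C2-S7 breaks. H6-O4 forms. C6-C2 rises to a double bond. As drawn, from left to right, this step is a sulfoxide syn elimination.

Two conventions come in here. The bond orders are of Wiberg's kind, in the IAO basis and the charges are IAO charges. Energies are given in electronic energy at B3LYP-D3(BJ)/def2-SVP in the gas phase, unless something else is named, and a barrier is counted from the minimum at the reactant end of the path.

Now stand on the path and look at H6, with its bonds to C6 and O4, and at C2-S7. 25% into the stretch of the path in which the bonds change, the electronic energy at B3LYP-D3(BJ)/def2-SVP in the gas phase stands at 11.6 kcal/mol above the minimum at the reactant end of the path; H6-O4 is 1.24 Å long (bond order 0.44), H6-C6 is 1.40 Å long (0.42), C2-S7 is 2.04 Å long (0.72).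

Where does the transition state lie? The transition state lies at 27% of the stretch of the path in which the bonds change. How high is it? The calculation gives a barrier of 11.9 kcal/mol in electronic energy above the minimum at the reactant end of the path at B3LYP-D3(BJ)/def2-SVP in the gas phase. Beside that barrier comes a barrier of 19.4 kcal/mol in electronic energy above the minimum at the reactant end of the path at ωB97M-V/def2-TZVP//B3LYP-D3(BJ)/def2-SVP in the gas phase.

How far have the bond changes come there? Judged by how far the bond changes have come at the transition state, 44% on average (under 40% early, over 60% late), the transition state is central; the per cent of the stretch says where it lies on the way, which is another measure.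

Do the bonds change together or one after the other? Along the path H6-C6 changes before C2-S7. H6-C6 and H6-O4 are the pair for you to look at next. Along the path H6-C6 and H6-O4 change together. Along the path the bonds change in one stage.

At which place in the stretch does each bond reach the middle of its change? H6-O4 is half changed at 25% of the stretch of the path in which the bonds change, H6-C6 is half changed at 25% of that stretch and C2-S7 is half changed at 52% of that stretch.

Look once more at H6 with C6 and O4, and at C2-S7. 96% into the stretch of the path in which the bonds change, the electronic energy at B3LYP-D3(BJ)/def2-SVP in the gas phase stands at 4.4 kcal/mol above the minimum at the reactant end of the path; H6-O4 is 0.99 Å long (bond order 0.80), H6-C6 is 2.01 Å long (0.06), C2-S7 is 2.67 Å long (0.20). For this step the calculation finds a reaction energy in electronic energy between the minima at the two ends of the path at B3LYP-D3(BJ)/def2-SVP in the gas phase that comes to 3.3 kcal/mol. Oxidised sulfur needs a larger basis than def2-SVP. This step's reaction energy is better taken from ωB97M-V/def2-TZVP, which on the same geometries gives +14.3 kcal/mol.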